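`c1ccc([C:9]#[N+:6][N-:4][C:1](c2ccco2)=[O:8])cc1`

Note to self, reading the drawing: the reacting atoms carry two ring groups, a phenyl ring on C9 and a furan ring on C1, in `c1ccc([C:9]#[N+:6][N-:4][C:1](c2ccco2)=[O:8])cc1>>c1ccc(-[c:9]2[o:8][c:1](-c3ccco3)[n:4][n:6]2)cc1`. As drawn, from left to right, this step is a ring closure of an N-acyl nitrile imine to a 1,3,4-oxadiazole.

The reactant is one open chain strung between those two rings. Start at the phenyl end: C9 has a triple bond to N6. N6 carries a formal plus charge and has a single bond to N4. N4 carries a formal minus charge and has a single bond to C1. C1 has a double bond to O8, and its remaining bond goes to the furan ring, at the ring carbon next to the furan oxygen. So the chain runs C9, N6, N4, C1, O8, with opposite formal charges on the two neighbouring nitrogens and a neutral molecule overall. None of these five atoms bears a hydrogen, so no hydrogen has to move anywhere.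

Closing the chain means joining its two ends. C9-O8 forms, and it is the one new bond of the step; no bond breaks as drawn. The rest is a reshuffling of bond orders along the chain. C1-O8 drops to a single bond. N4-C1 rises to a double bond. C9-N6 drops to a double bond in the alternating drawing of the product. The link between the two nitrogens stays in place.

The product holds a new five-membered ring of one oxygen, two nitrogens and two carbons, and the formal charges are gone. In it, O8 bridges C9 and C1, C9 still bears the phenyl ring, and C1 still bears the furan ring.

Counted from the reactant at its lowest located minimum; in this class one molecule passes through the saddle point; all at B3LYP-D3(BJ)/def2-SVP, geometries and harmonic frequencies too, as an ideal gas at 298.15 K and 1 atm. A Gibbs free energy of activation adds to the electronic barrier the changes in zero-point energy, thermal enthalpy and, times minus the temperature, entropy. This reaction's barrier: 7.0 kcal/mol in electronic energy, 7.6 kcal/mol in free energy; the correction is +0.6 kcal/mol. The entropy term alone comes to +1.6 kcal/mol: a single molecule keeps its translation and nearly all its rotation on the way to the saddle point. Over 97 counted reactions of the class: a median of +0.8 kcal/mol, +0.4 kcal/mol to +1.4 kcal/mol for four in five; here it lies inside that range. Adding 0.8 kcal/mol to the electronic barrier of each of these reactions gave the one in free energy to within 0.6 kcal/mol in at least four cases in five: the margin to keep. Here: 7.8 kcal/mol by the sum, 7.6 kcal/mol by the calculation: 0.2 kcal/mol apart, inside the margin.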